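`c1ccc(O[C:4]([CH2:7][CH2:5][CH:3]=[CH2:9])=[CH2:2])cc1`

Start with the ring of atoms in which the bonds change: C2, C4, C7, C5, C3 and C9, which at the saddle point form a ring of six atoms, a boat. What are those atoms at the two ends of the step? Here is the reaction with its labels: `c1ccc(O[C:4]([CH2:7][CH2:5][CH:3]=[CH2:9])=[CH2:2])cc1>>c1ccc(O[C:4](=[CH2:7])[CH2:2][CH2:9][CH:3]=[CH2:5])cc1`. As drawn, from left to right, this step is a Cope rearrangement.

Now read the left side with me. What is the molecule? Its plain structure is `C=CCCC(=C)Oc1ccccc1`, a carbon chain that carries a phenoxy group. Walk along the chain from one end. C2 is a terminal methylene, double-bonded to C4. C4 carries the oxygen of the phenoxy group and is singly bonded to C7. C7 is a methylene, bonded to the methylene C5. C5 is bonded to C3, and C3 is double-bonded to C9, the other terminal methylene. So you have two carbon-carbon double bonds, C4-C2 and C9-C3, with the methylenes C7 and C5 between them.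

Which bonds change? One bond forms: C9-C2 joins the two terminal methylenes. One bond breaks: C5-C7, the link between the two methylenes in the chain. C4-C2 drops to a single bond. C9-C3 drops to a single bond. C7-C4 rises to a double bond. C3-C5 rises to a double bond.

What stands on the right, then? C4 still carries the phenoxy oxygen, and it is double-bonded to C7, now a terminal methylene. C4 is singly bonded to C2, C2 to C9 and C9 to C3, and C3 is double-bonded to C5, the other terminal methylene. Write that without labels and you get `C=CCCC(=C)Oc1ccccc1`, the same string as on the left. The product as drawn is the same compound, with its labels moved.

And what does the step bear at its reacting atoms? Of the six, C4 alone carries a group: the phenoxy group, whose oxygen is bound to C4 and to the phenyl ring. The other five carry hydrogens and nothing else: two each on C2, C9, C7 and C5, and one on C3.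

Counted from the minimum at the reactant end of the path, the energies are electronic, at B3LYP-D3(BJ)/def2-SVP in the gas phase; how far a bond has come is measured by the share made of its change in Wiberg bond order from end to end of the path. The step has a barrier of 38.1 kcal/mol and a reaction energy of -0.8 kcal/mol. The saddle point has C9-C2 at 2.14 Å (bond order 0.45) and C5-C7 at 2.13 Å (bond order 0.45). There the two forming and breaking bonds have come 50% of their way on the mean; in its class, 509 steps computed alike, the median is 49% and eight of ten lie between 47% and 53%: this step lies inside that span. Up to a reaction energy of -2.0 kcal/mol, their median, these steps make up the half with the lower reaction energies, with saddle points at a median of 48%; the other half at 50%: in this class the bonds have come less far at the saddle points of the steps with the lower reaction energies; this step is of the half with the higher reaction energies. Three classes computed alike, in the order of their median reaction energies, each with that median and with the median of how far the bonds have come at its saddle points: 45 steps of the kind an addition of a singlet carbene to an alkyne (a cyclopropene forms): -66.8 kcal/mol, 26%; 195 steps of the kind a rearrangement of an isocyanide to a nitrile: -19.3 kcal/mol, 61%; this step's own class, 509 steps: -2.0 kcal/mol, 49%.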